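The ring of atoms in which the bonds change is read from the labelled reaction `c1ccc([CH:2]=[N+:8]=[N-:4])cc1.COC[CH:7]=[CH2:1]>>COC[C@@H:7]1[N:4]=[N:8][C@H:2](c2ccccc2)[CH2:1]1`: at the saddle point it holds five reacting atoms, C2, N8 and N4 from one molecule and C1 and C7 from the other. The first molecule is phenyldiazomethane, `c1ccc([CH:2]=[N+:8]=[N-:4])cc1`, the second is methyl allyl ether, `COC[CH:7]=[CH2:1]`, and the product is `COC[C@@H:7]1[N:4]=[N:8][C@H:2](c2ccccc2)[CH2:1]1`. The step drawn here, read from left to right, is a 1,3-dipolar cycloaddition of a diazo compound to an alkene.

In phenyldiazomethane the three atoms of the diazo unit stand in a chain, C2, N8, N4, drawn with a double bond from C2 to N8 and another from N8 to N4. N8 carries the formal positive charge and N4 the formal negative charge. C2, the carbon end of the chain, bears one hydrogen and the phenyl ring, attached directly. N8 and N4 bear no substituent. In methyl allyl ether the double bond joins C1 and C7. C1 is a terminal methylene end with two hydrogens. C7 bears one hydrogen and the methoxymethyl group, whose methylene carbon links C7 to the ether oxygen; that oxygen carries the methyl group.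

The new bonds connect the ends of the chain to the ends of the alkene. C2-C1 forms, joining the phenyl-bearing carbon to the methylene end. N4-C7 forms, joining the terminal nitrogen to the carbon with the methoxymethyl group. C2-N8 drops to a single bond, and C1-C7 drops to a single bond. N4-N8 is drawn as a double bond on both sides of the arrow. The product carries no formal charges. Every atom of both reactants stays in the product, which is cyclic: C1 is a methylene group between C2 and C7, N8 is bound to C2, and N4 is bound to C7. The phenyl ring stays on C2 and the methoxymethyl group stays on C7, so these two substituents stand on the carbons on either side of C1. C2 and C7 each keep one hydrogen and are drawn as stereocentres with a defined configuration.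

A bond's progress is the share made of its change in Wiberg bond order from end to end of the path; the energies, electronic, in the gas phase, at B3LYP-D3(BJ)/def2-SVP, count from the complex of the two partners. The step has a barrier of 17.3 kcal/mol and a reaction energy of -25.5 kcal/mol. The saddle point has C2-C1 at 2.23 Å (bond order 0.35) and N4-C7 at 2.25 Å (bond order 0.30). The 657 steps of its class, computed alike, have a median of 34% for how far the two forming bonds have come at the saddle point, and eight of ten lie between 27% and 39%; here it is 33% on the mean: this step lies inside that span. Up to a reaction energy of -23.3 kcal/mol, their median, these steps make up the more downhill half, with saddle points at a median of 32%; the other half at 37%: in this class the bonds have come less far at the saddle points of the more downhill steps; this step is of the more downhill half. Its class beside two others computed alike, in the order of their median reaction energies; each gives that median and the median of how far the bonds have come at the saddle points: 65 steps of the kind a loss of carbon dioxide from a dioxazolone to an isocyanate (the Lossen type): -46.0 kcal/mol, 45%; this step's own class, 657 steps: -23.3 kcal/mol, 34%; 509 steps of the kind a Cope rearrangement: -2.0 kcal/mol, 49%. Eight of ten or more of the steps of this step's class keep within 7 points of its median; allow for as much on a next step of the class; less far the more downhill that next step is. This step's reaction energy is better taken from ωB97M-V/def2-TZVP, which on the same geometries gives -32.9 kcal/mol. At ωB97M-V/def2-TZVP the median reaction energy for this step's class would be about -31 kcal/mol in place of -23.3 kcal/mol.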